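How high is the barrier of the step `C=C/[CH:8]=[N+:9](\C)[CH2-:1].c1cncc([C:2]#[CH:4])c1>>C=C[C@@H:8]1[N:9](C)[CH2:1][C:2](c2cccnc2)=[CH:4]1`, how long are its two forming bonds at the transition state, and where on the path does that transition state lie?

The forecaster could see the structures, the bonds that change, the level of theory and the medium, and it could see no number from the calculation. As drawn, from left to right, this step is a 1,3-dipolar cycloaddition of an azomethine ylide to an alkyne. Partner A is `C=C/[CH:8]=[N+:9](/[CH2-:1])C`, which bears C1, C8 and N9, and partner B is `[CH:4]#[C:2]c1cccnc1`, which bears C2 and C4.

Read off the drawing, partner A has three atoms in its reacting chain: C8, which carries the vinyl group, N9, which carries the methyl group and the formal positive charge, and C1, a bare methylene end with the formal negative charge. In partner B, C4 is the terminal alkyne carbon with its hydrogen, and C2 carries the pyridyl ring. Two bonds form, C8-C4 and C1-C2. C8-N9 drops to a single bond, and C4-C2, drawn as a triple bond in partner B, is drawn as a double bond in the product. The product is a five-membered ring that holds N9 and keeps the vinyl group on C8 and the pyridyl ring on C2. The product carries neither formal charge.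

The forecaster reasoned that partner A should be a strongly nucleophilic dipole with no stabilising acceptor. It expected the pyridyl ring to make the alkyne of partner B somewhat electron-poor. That pairing should keep the barrier low. The forecaster thought the cost would lie in bending the alkyne and pyramidalising the ends of partner A. The forecaster reasoned that forming two new bonds at the expense of one alkyne pi bond and the delocalisation of partner A should make the step strongly exothermic. It argued that this should push the transition state early, with both forming bonds still long and the ring still open. It judged C4 to be the more electrophilic end of the triple bond, and it judged C2 to be the harder end to reach with its aryl group. From this it expected the C8-C4 contact to be the shorter of the two and the C1-C2 contact to be the longer.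

Now the energetics. Unless something else is named, barriers are counted from the separated molecules and given in electronic energy, in the gas phase, at ωB97M-V/def2-TZVP//B3LYP-D3(BJ)/def2-SVP. The calculation arrives at a barrier of 4.6 kcal/mol at ωB97M-V/def2-TZVP//B3LYP-D3(BJ)/def2-SVP in the gas phase, in electronic energy, above the complex of the two partners. The same saddle point also carries a barrier of -0.8 kcal/mol at ωB97M-V/def2-TZVP//B3LYP-D3(BJ)/def2-SVP in the gas phase, in electronic energy, above the separated molecules. The blind forecast of 9.0 kcal/mol for the barrier in electronic energy above the separated molecules at ωB97M-V/def2-TZVP//B3LYP-D3(BJ)/def2-SVP in the gas phase turned out 9.8 kcal/mol too high. The minus sign means that the saddle point lies below the separated molecules, which first bind to a complex 5.4 kcal/mol below them. The step as a whole comes with a reaction energy of -83.9 kcal/mol at ωB97M-V/def2-TZVP//B3LYP-D3(BJ)/def2-SVP in the gas phase, in electronic energy, between the separate, relaxed molecules of the two sides.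

How is the cost of reaching the saddle point shared between the partners? The electronic distortion energy of partner A at B3LYP-D3(BJ)/def2-SVP in the gas phase, 6.0 kcal/mol, and that of partner B, 6.2 kcal/mol, are about the same. Opposite these distortions stands an electronic interaction energy of -15.1 kcal/mol between the two distorted partners at the transition state at B3LYP-D3(BJ)/def2-SVP in the gas phase. Which frontier pairing lies closer? The gap from the HOMO of partner B to the LUMO of partner A at B3LYP-D3(BJ)/def2-SVP, 6.0 eV, is larger than the gap from the HOMO of partner A to the LUMO of partner B at B3LYP-D3(BJ)/def2-SVP, 2.7 eV.

Next the geometry. The saddle point has a single imaginary frequency of 310i cm-1, and the path has a single stage. At the transition state the reacting atoms form a ring of five atoms. The optimised structure has a C8-C4 distance of 2.33 Å at the transition state. The forecast of 2.20 Å for C8-C4 turned out 0.13 Å too short, which counts as a hit. At the methylene end of partner A comes a C1-C2 distance of 2.50 Å, and the forecast of 2.35 Å for C1-C2 turned out 0.15 Å too short, which counts as a hit. The closed ring has a C8-C4 distance of 1.51 Å at the product end of the path and a C1-C2 distance of 1.51 Å.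

How far have the bonds come at the saddle point? By bond order is meant the Wiberg bond order in the IAO basis, by charge the IAO charge, at B3LYP-D3(BJ)/def2-SVP. The two forming bonds stand at C8-C4 with a bond order of 0.26 at the transition state and C1-C2 with a bond order of 0.19. The bonds of the two partners show C8-N9 with a bond order of 1.25, N9-C1 with a bond order of 1.37 and C4-C2 with a bond order of 2.55. Between the partners, partner A has given up 0.19 e of charge at the transition state, and partner B has taken up 0.19 e of charge at the transition state. C8-C4 has made 24% of its change in bond order at the transition state, and C1-C2 has made 18% of its change in bond order. The two forming bonds have made 21% of their change in bond order on average, with a synchronicity of 0.86 at the transition state. On the place of the transition state along the path, the blind forecast that the transition state would be early holds: the transition state is early.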